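`CC(C)O/[CH:9]=[CH:2]\[CH2:7][O:1][C:6]#[N:4]>>CC(C)O[C@@H:9]([CH:2]=[CH2:7])[N:4]=[C:6]=[O:1]`

`c1coc(/[CH:9]=[CH:2]\[CH2:7][O:1][C:6]#[N:4])c1>>c1coc([C@@H:9]([N:4]=[C:6]=[O:1])[CH:2]=[CH2:7])c1`

The pair shown is made of two reactions of a single class: from left to right as drawn, a [3,3]-sigmatropic rearrangement of an allylic cyanate or thiocyanate to an isocyanate or isothiocyanate each time.

The isopropoxy member and the 2-furyl member differ at a single position, the group on C9: in the isopropoxy member an isopropoxy group bound through its oxygen, in the 2-furyl member a 2-furyl ring of five atoms bound through the ring carbon next to the ring oxygen. On the left-hand side of each reaction stands the allylic cyanate, with O1 on C7 and the cyano carbon C6 on O1. On the right-hand side stands the isocyanate, whose nitrogen N4 is attached to C9. The drawings of both reactions show the same bond changes. The right-hand side has the new bond N4-C9, and O1-C7 is gone. C2-C7 rises to a double bond, and C2-C9 drops to a single bond. C6-O1 rises to a double bond, and N4-C6, triple on the left-hand side, is double on the right-hand side. The varied group sits directly on an atom whose bonds change, on both sides of each reaction. On the left-hand side C9 is an alkene carbon double-bonded to C2. On the right-hand side C9 carries N4 and is singly bonded to C2.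

Reaction energies are ranked with their signs, the more negative being the lower, and not ranked at 1.0 kcal/mol or less apart; reactants and products keep the structures optimised at B3LYP-D3(BJ)/def2-SVP, where their harmonic frequencies are computed as well; right-hand side less left-hand side, taken between the reactant and the product, each at its lowest located minimum: that is either member's reaction energy; what is compared throughout is the reaction energy at B3LYP-D3(BJ)/def2-SVP in the gas phase; free energy is meant at 298.15 K, with each molecule as an ideal gas at 1 atm.

The isopropoxy member's reaction energy in electronic energy amounts to -25.0 kcal/mol, the 2-furyl member's to -23.3 kcal/mol: a difference of 1.7 kcal/mol, and the isopropoxy member lies lower.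

Taken in free energy, the reaction energy is -25.6 kcal/mol in the isopropoxy member's case and -24.3 kcal/mol in the 2-furyl member's, so that the isopropoxy member lies 1.3 kcal/mol lower.

The difference, the 2-furyl member's reaction energy less the isopropoxy member's, is what a formal exchange would cost or give: the 2-furyl member's reaction forwards together with the isopropoxy member's backwards.

The step from electronic energy to free energy changes the reaction energy of the isopropoxy member by -0.6 kcal/mol and that of the 2-furyl member by -1.0 kcal/mol: the difference goes from +1.7 kcal/mol to +1.3 kcal/mol, a change of 0.4 kcal/mol.

The count for this class covers 205 pairs built from 147 reactions: by size, reaction energies shift by 0.6 kcal/mol in the median and differences change by 0.7 kcal/mol; eight in ten differences change by no more than 1.3 kcal/mol; ranking is possible in electronic energy for 151 pairs: in free energy the ranking comes out the same in 121, opposite in none, too close to call in 30; this pair was itself counted.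

If the pair is a new one of this class, carry the difference in electronic energy over unchanged; eight times out of ten the difference in free energy lies within 1.3 kcal/mol of that; in 121 of the 151 ranked pairs the lower member stays the same; here the difference is no steadier than a single reaction energy, whose median shift is 0.6 kcal/mol against 0.7 kcal/mol; the 1.3 kcal/mol reflects how the differences scatter, not how accurate the harmonic treatment is.

This pair's own difference changes by 0.4 kcal/mol between the two settings, within the rule's 1.3 kcal/mol; the isopropoxy member stays the lower member, in electronic energy and in free energy.

How often such an estimate holds was counted on some computed cases of the class; for further cases it may hold less often.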